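Question: what changes at the labelled atoms in `C=C/[CH:7]=[N+:4](/C)[O-:9].COC[N:8]=[CH2:1]>>C=C[C@H:7]1[N:4](C)[O:9][CH2:1][N:8]1COC`, and what correction does the reaction energy of this step carry?

Answer: the nitrone `C=C/[CH:7]=[N+:4](/C)[O-:9]` has a vinyl group and one hydrogen on its carbon C7, and a methyl group and the formally negative oxygen O9 on its nitrogen N4, which bears the formal positive charge. The imine `COC[N:8]=[CH2:1]` has a methoxymethyl group on its nitrogen N8 and two hydrogens on its carbon C1, a methylene end. As drawn, from left to right, this step is a 1,3-dipolar cycloaddition of a nitrone to an imine.

Two bonds form in this step: C7-N8 joins the nitrone's carbon to the imine's nitrogen, and O9-C1 joins the nitrone's oxygen to the imine's methylene end. C7-N4, drawn double in the nitrone, drops to a single bond, and N8-C1, drawn double in the imine, drops to a single bond. No pair of atoms bonded in the reactants comes apart. The formal charges on N4 and O9 are gone in the product `C=C[C@H:7]1[N:4](C)[O:9][CH2:1][N:8]1COC`, which is one neutral molecule. Its ring has five atoms: C7, N4, O9, C1 and N8. C7 is a stereocentre in the product, drawn with one configuration.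

The class is one in which two molecules become one; both reaction energies are taken between the separate, relaxed molecules of the two sides, the reactant side's energy being taken off the product side's; a single level serves throughout, B3LYP-D3(BJ)/def2-SVP in the gas phase, for geometries and harmonic frequencies too; each species counts as an ideal gas at 1 atm, 298.15 K. A correction of +17.3 kcal/mol leads from this step's reaction energy of -18.7 kcal/mol in electronic energy to -1.4 kcal/mol in free energy. By itself the entropy term is +14.3 kcal/mol: of two molecules' translation and rotation only one molecule's is left in the product; the rest of the correction, +3.0 kcal/mol, is zero-point energy and thermal enthalpy. Leaving the class aside and counting all 22,021 computed steps in which two molecules become one, none larger than 28 non-hydrogen atoms, the corrections have their median at +18.1 kcal/mol; +16.1 kcal/mol to +19.7 kcal/mol holds four in five; where no class is known, add 18.1 kcal/mol to the electronic reaction energy and keep a margin of 2.0 kcal/mol. That count is mostly of cycloadditions, though, and a whole class of any kind can lie outside its margin, often at about 15 kcal/mol. The 73 steps counted for this class have their median correction at +17.6 kcal/mol, and four in five of the corrections lie between +17.0 kcal/mol and +18.6 kcal/mol; this step lies inside that range. The reaction energy in free energy of a further step of this class is estimated by its electronic reaction energy plus 17.6 kcal/mol, the margin being 1.0 kcal/mol, that range's farthest reach from its median; a margin here is on the correction alone, not on the reaction energy's own accuracy. On this step the coarser rule gives -0.6 kcal/mol against -1.4 kcal/mol computed: 0.8 kcal/mol apart, inside the coarser rule's margin of 2.0 kcal/mol. With the class's median instead, -18.7 kcal/mol plus 17.6 kcal/mol makes -1.1 kcal/mol, 0.3 kcal/mol away from the computed -1.4 kcal/mol, inside the class's margin of 1.0 kcal/mol; the nearer estimate is the class's.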